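`[O:6]=[C:5]([N:4]1[CH2:2]CC[C@@H](C)[CH2:3]1)[CH2:1]Oc1ccc(cc1)[C@H]1C(C(OCC)=O)=C(C)NC(C)=C1C(=O)OC`

A: Look at the groups around C5-N4. On the carbon end sit the carbonyl oxygen O6 and the methylene C1, which leads through an ether oxygen to a benzene ring. On the nitrogen end sit C2 and C3, the ring methylenes of a piperidine; C3 has the methyl-bearing carbon as its neighbour, while C2 has a plain methylene beyond it.

B: And the rest of the molecule?

A: That benzene ring hangs, para to the ether, on a dihydropyridine carrying an ethyl ester, a methyl ester and a pair of methyl groups: `[O:6]=[C:5]([N:4]1[CH2:2]CC[C@@H](C)[CH2:3]1)[CH2:1]Oc1ccc(cc1)[C@H]1C(C(OCC)=O)=C(C)NC(C)=C1C(=O)OC`.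

B: What moves?

A: No bond forms or breaks: this is a turn around the bond from carbon to nitrogen of a tertiary amide.

B: Where do the structures come from?

A: Behind both energies and geometries stands OrbMol v2 (a neural network potential).

B: The drawing leaves me with questions. Which ring methylene faces O6 at each end, how do they pass it, does the nitrogen keep its shape on the way up, and what does the crossing cost?

A: C2 and C3 trade places: C2 is on the side of O6 in the form it leaves, C3 in the form it reaches. At the transition state C2 and C3 straddle the carbonyl plane and lean toward O6.

B: Put angles on that.

A: The dihedral angle O6-C5-N4-C2 reads 60° in the transition structure, against about 0° in the form it leaves and about -170° in the form it reaches. At the saddle point the torsion O6-C5-N4-C3 comes to -62°; it is about 180° in the form it leaves and about -5° in the form it reaches.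

B: And the bond itself?

A: At the saddle point C5-N4 comes to 1.44 Å; it is 1.36 Å in the form it leaves and 1.36 Å in the form it reaches. The sum of the three bond angles at N4 moves from 360° through about 330° at the transition state to 359°.

B: Does the rest of the amide respond?

A: In the form it leaves C5-O6 is 1.22 Å, at the saddle point 1.20 Å, in the form it reaches 1.22 Å. C5-C1 is 1.51 Å in the transition structure, against 1.54 Å in the form it leaves and 1.53 Å in the form it reaches.

B: Which level stands behind those values?

A: The potential was trained to match ωB97M-V/def2-TZVPD.

B: Now the cost.

A: Barriers count from the starting form, in gas-phase electronic energy, unless said otherwise. The rotation crosses a saddle point 14.1 kcal/mol above the start in electronic energy, and its climb carries a barrier of 13.1 kcal/mol in free energy at 298 K, Grimme's treatment of low modes. The path started from one initial conformer.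

B: How do the ends compare?

A: End minus start comes to 0.8 kcal/mol in electronic energy, and the two count as level. In free energy at 298 K, the end minus the start is 0.1 kcal/mol.

B: How much of the rotation was walked?

A: Just one of the two ways over the top was computed.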